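`C[N:2]=[N+:7]=[N-:4].c1coc([C:5]#[CH:1])n1>>C[n:2]1[n:7][n:4][c:5](-c2ncco2)[cH:1]1`

`C[N:2]=[N+:7]=[N-:4].Clc1cccc([C:5]#[CH:1])c1>>C[n:2]1[n:7][n:4][c:5](-c2cccc(Cl)c2)[cH:1]1`

Taken from left to right as drawn, the one reaction is a 1,3-dipolar cycloaddition of an azide to an alkyne and so is the other.

The single change between the two structures is the group on C5: an oxazol-2-yl ring in the oxazol-2-yl member, a 3-chlorophenyl ring in the 3-chlorophenyl member. The left-hand side of each member holds methyl azide, a chain of N2, N7 and N4 with the methyl group on N2, a positive formal charge on N7 and a negative one on N4, and a terminal alkyne, whose triple bond joins C5 to the hydrogen-bearing C1. The right-hand side of each member is one molecule with a five-membered ring of N2, N7, N4, C5 and C1. Two bonds stand there that the left-hand side lacks: N2-C1 and N4-C5. No pair of bonded atoms is parted; what is gone is the triple bond between C1 and C5, and the two formal charges. The varied group sits directly on C5, an atom whose bonds change: on an alkyne carbon on the left-hand side, on a ring carbon between N4 and C1 on the right-hand side. The chlorine of the 3-chlorophenyl member lies further off, at the ring position meta to the carbon bonded to C5.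

Lower means more negative or less positive, and a lower member is named only where the two differ by more than 1.0 kcal/mol; neither the kind of energy nor the level changes: each number is an electronic reaction energy at B3LYP-D3(BJ)/def2-SVP; either member's reaction energy is a difference between the separate, relaxed molecules of the two sides: right-hand side less left-hand side; the same structures, those optimised in the gas phase, are used in both media. The reaction energies in the gas phase are -78.3 kcal/mol (the oxazol-2-yl member) and -76.5 kcal/mol (the 3-chlorophenyl member): a difference of 1.8 kcal/mol, and the oxazol-2-yl member lies lower. In a conductor-like polarizable continuum model of toluene the oxazol-2-yl member shows a reaction energy of -79.2 kcal/mol, the 3-chlorophenyl member one of -77.4 kcal/mol, so that the oxazol-2-yl member lies 1.8 kcal/mol lower. Run the 3-chlorophenyl member's reaction forwards and the oxazol-2-yl member's backwards, on paper: the energy of that exchange is the 3-chlorophenyl member's reaction energy less the oxazol-2-yl member's. Putting the conductor-like model of toluene in place of the gas phase shifts the oxazol-2-yl member's reaction energy by -0.9 kcal/mol and the 3-chlorophenyl member's by -0.9 kcal/mol: the difference stays at +1.8 kcal/mol, the same to the tenth. The count for this class covers 420 pairs built from 327 reactions: signs aside, the median is 0.6 kcal/mol for a reaction energy's shift and 0.2 kcal/mol for a difference's change, and 0.6 kcal/mol bounds the change in eight pairs out of ten; a lower member can be named in the gas phase in 264 pairs: in the conductor-like model of toluene the same member is lower in 237, the other in none, and the call is too close in 27; this pair was itself counted. If a further pair from the class is to be judged, the difference in the gas phase serves as the estimate in the conductor-like model of toluene, to within 0.6 kcal/mol eight times out of ten; the lower member stays the lower in 237 of 264 pairs that can be ranked; the 0.2 kcal/mol of a difference compares with 0.6 kcal/mol for a reaction energy on its own: at least double; what is measured is the change of medium, not the error of the continuum model. The rule holds exactly here: the difference is the same to the tenth at both settings; in the gas phase as in the conductor-like model of toluene, the lower reaction energy belongs to the oxazol-2-yl member.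

How often such an estimate holds was counted on some computed cases of the class; for further cases it may hold less often.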